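`O=S(=O)(c1ccccc1)[CH:7]=[N+:1]=[N-:4].CS[C:2]#[CH:8]>>CS[C:2]1=[CH:8][C@@H:7](S(=O)(=O)c2ccccc2)[N:1]=[N:4]1`

`O=S(=O)(c1ccccc1)[CH:7]=[N+:1]=[N-:4].C[C:2]#[CH:8]>>C[C:2]1=[CH:8][C@@H:7](S(=O)(=O)c2ccccc2)[N:1]=[N:4]1`

As drawn, from left to right, either reaction is a 1,3-dipolar cycloaddition of a diazo compound to an alkyne.

A single group separates the two structures: the methylthio member has a methylthio group on C2 of the alkyne, and the methyl member has a methyl group on C2. In the methylthio member sulfur is bonded to C2; in the methyl member carbon is. The other alkyne carbon, C8, carries a hydrogen in both. The second molecule is identical in the two reactions: phenylsulfonyl diazomethane, in which C7 bears one hydrogen and the phenylsulfonyl group and is double-bonded to N1. N1 is the central nitrogen of the diazo unit, with a formal positive charge, and N4 is its terminal nitrogen, with a formal negative charge. In both members two bonds form, C7-C8 and N4-C2, and no bond breaks. C7-N1 drops to a single bond, and C8-C2, a triple bond in the alkyne, is a double bond in the product. The varied group stands directly on a reacting atom: C2 is one end of the new bond N4-C2. The products are rings of five atoms, C2, C8, C7, N1 and N4, with a carbon-carbon double bond between C2 and C8 and a nitrogen-nitrogen double bond between N1 and N4. In each product C7 holds its hydrogen and the phenylsulfonyl group, and C2 holds the varied group.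

Electronic energy and the level B3LYP-D3(BJ)/def2-SVP apply to every barrier here; no structure is optimised anew in the solvent model: the geometries are the gas-phase ones; both members' barriers are counted from the separated molecules; two barriers that lie 1.0 kcal/mol or less apart count as too close to call.

In the gas phase the barrier is 8.2 kcal/mol for the methylthio member and 12.3 kcal/mol for the methyl member, a gap of 4.1 kcal/mol with the methylthio member as the lower.

In a conductor-like polarizable continuum model of acetonitrile the calculation gives 10.4 kcal/mol for the methylthio member and 15.0 kcal/mol for the methyl member: the methylthio member has the lower barrier, by 4.6 kcal/mol.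

The change from the gas phase to the conductor-like model of acetonitrile moves the methylthio member's barrier by +2.2 kcal/mol and the methyl member's by +2.7 kcal/mol: the gap (the methyl member's barrier less the methylthio member's) goes from +4.1 kcal/mol to +4.6 kcal/mol and so moves by 0.5 kcal/mol.

Over 406 counted pairs, made of 379 reactions of this class, barriers move by 1.7 kcal/mol in the median, gaps by 0.6 kcal/mol, each taken without its sign; in eight of ten pairs the gap moves by 1.3 kcal/mol at most; where the gap is called in the gas phase, in 281 pairs, the order holds in the conductor-like model of acetonitrile in 251, turns in 2 and is too close to call in 28; this pair is one of those counted.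

As for a further pair of this class, what the gap is in the gas phase serves as the estimate in the conductor-like model of acetonitrile, and eight of ten stay within 1.3 kcal/mol of that; the barriers themselves move at least twice as far: 1.7 kcal/mol in the median against 0.6 kcal/mol; what is counted is what the change of medium does to a pair's gap, not the error of the continuum model.

This pair's own move of the gap, 0.5 kcal/mol, lies within the 1.3 kcal/mol that covers eight cases of ten; the order of the two holds, with the methylthio member the lower in the gas phase as in the conductor-like model of acetonitrile.

How often such an estimate holds was counted on some computed cases of the class; for further cases it may hold less often.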